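In `CC(C)[B:5](C(C)C)[CH2:8][C:6](C)=[O:7]>>CC(C)[B:5](C(C)C)[O:7][C:6](C)=[CH2:8]`, B5-O7 has to form and B5-C8 has to break. C6-O7 drops to a single bond and C8-C6 rises to a double bond. Boron leaves the methylene end C8 for the oxygen O7, and the reacting part is the chain of B5, C8, C6 and O7. The same four atoms and the same four bond changes recur in all six members, and the methyl group on C6 stays as it is.

What differs from member to member? The two like groups on B5, bonded directly to the atom that moves; C8, C6 and O7 carry the same substituents throughout. As drawn, the members fall into two groups. In the ethyl, propyl and isopropyl members, B5 is bonded to a carbon of an open chain: a chain end in the ethyl and propyl members, the middle carbon of three in the isopropyl member. In the other three, B5 is bonded to a ring carbon. The 3-furyl member, `CC(=O)CB(c1ccoc1)c1ccoc1`, has a five-membered ring with one oxygen; the 3-pyridyl member, `CC(=O)CB(c1cccnc1)c1cccnc1`, and the 4-pyridyl member, `CC(=O)CB(c1ccncc1)c1ccncc1`, have a six-membered ring with one nitrogen. In the 3-furyl and 3-pyridyl members, one ring carbon stands between that oxygen or nitrogen and the carbon bonded to boron; in the 4-pyridyl member two stand there, on either path round the ring.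

How high is the climb, and do these two groups of members part in it? Barriers are counted from the reactant at its lowest located minimum; unless something else is named they are given in electronic energy, in the gas phase, at ωB97M-V/def2-TZVP//B3LYP-D3(BJ)/def2-SVP. In the calculation, the lowest barriers in electronic energy above the reactant at its lowest located minimum at ωB97M-V/def2-TZVP//B3LYP-D3(BJ)/def2-SVP in the gas phase in the series are about the same: 5.8 kcal/mol for the 4-pyridyl member and 6.6 kcal/mol for the isopropyl member. The calculation also finds that the highest barrier in electronic energy above the reactant at its lowest located minimum at ωB97M-V/def2-TZVP//B3LYP-D3(BJ)/def2-SVP in the gas phase in the series is 14.0 kcal/mol, for the 3-furyl member. For two of the others, the barrier in electronic energy above the reactant at its lowest located minimum at ωB97M-V/def2-TZVP//B3LYP-D3(BJ)/def2-SVP in the gas phase for the 3-pyridyl member, 9.0 kcal/mol, and that for the propyl member, 8.2 kcal/mol, are about the same. The remaining member has a barrier of 7.9 kcal/mol in electronic energy above the reactant at its lowest located minimum at ωB97M-V/def2-TZVP//B3LYP-D3(BJ)/def2-SVP in the gas phase for the ethyl member.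

Now the transition state itself. The charges are IAO charges and the bond orders are of Wiberg's kind, in the IAO basis, at B3LYP-D3(BJ)/def2-SVP. Where on the path does it stand? Across the series, the transition state is central in all six members. How far have the two bonds at boron come there? For one member from each group, the two forming and breaking bonds have made 52% of their change in bond order on average at the transition state of the isopropyl member, and the two forming and breaking bonds have made 50% of their change in bond order on average at the transition state of the 3-furyl member. Which of the two, B5-O7 or B5-C8, has come further in these two members? In the calculation, B5-O7 is further along than B5-C8 at the transition state of the isopropyl member, and at the transition state of the 3-furyl member, B5-C8 is less advanced than B5-O7. The optimised structures have B5-C8 measuring 1.90 Å at the transition state of the isopropyl member and B5-C8 measuring 1.87 Å at the transition state of the 3-furyl member.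

What charge does the moving atom carry at that point? For boron, in rising order of the charge on B5 at the transition state: the 3-furyl member, 0.26 e, and the 3-pyridyl member, 0.27 e, and the 4-pyridyl member, 0.27 e, about the same; the isopropyl member, 0.30 e, and the propyl member, 0.31 e, and the ethyl member, 0.32 e, about the same. Does that charge go along with the barrier here?

Among the six members, in five of the seven pairs that differ in both, the lower barrier in electronic energy above the reactant at its lowest located minimum at ωB97M-V/def2-TZVP//B3LYP-D3(BJ)/def2-SVP in the gas phase goes with the more positive charge on B5 at the transition state, in the other two with the less positive: the two do not go one way together; in five further pairs the barrier differs though that charge does not.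

Now the reaction energies. Across the same six members, in rising order of the reaction energy in electronic energy between the separate, relaxed molecules of the two sides at ωB97M-V/def2-TZVP//B3LYP-D3(BJ)/def2-SVP in the gas phase: the ethyl member, -17.1 kcal/mol, and the isopropyl member, -17.0 kcal/mol, and the propyl member, -17.0 kcal/mol, about the same; the 4-pyridyl member, -15.3 kcal/mol; the 3-pyridyl member, -13.9 kcal/mol; the 3-furyl member, -12.7 kcal/mol. Does the reaction energy go along with the barrier here?

Among the six members, in eight of the ten pairs that differ in both, the lower barrier in electronic energy above the reactant at its lowest located minimum at ωB97M-V/def2-TZVP//B3LYP-D3(BJ)/def2-SVP in the gas phase goes with the lower reaction energy between the separate, relaxed molecules of the two sides, in the other two with the higher; in two further pairs the barrier differs though the reaction energy does not.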